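At the reactant end of the path stand the two partners as drawn, `COCc1ccc[n:1]c1` and `C=CC[CH2:2][Br:4]`. The one partner is a ring of six atoms that carries a methoxymethyl side chain. Its ring nitrogen is N1, and one ring carbon separates N1 from the carbon bearing the side chain. The other partner is a chain of four carbons with a terminal double bond at one end. At the opposite end stands the methylene carbon C2, bonded to Br4. The whole step, as drawn, is `COCc1ccc[n:1]c1.C=CC[CH2:2][Br:4]>>C=CC[CH2:2][n+:1]1cccc(COC)c1.[Br-:4]`. As drawn, from left to right, this step is a Menshutkin-type alkylation of an azine at nitrogen by an alkyl halide. Two bonds change: N1-C2 forms and C2-Br4 breaks. The ring nitrogen has two ring neighbours on the reactant side, and on the product side it has C2 as a third neighbour. Bromine has one bond on the reactant side and none on the product side. On the product side N1 carries a formal positive charge, and Br4 stands alone as a bromide anion with a formal negative charge. The double bond of the chain and the ether oxygen of the side chain appear unchanged on both sides of the equation. Along the stretch in which the bonds change, N1-C2 and C2-Br4 are the ones to watch. By bond order is meant the Wiberg bond order in the IAO basis, by charge the IAO charge. Barriers are counted from the complex of the two partners; unless something else is named they are given in electronic energy, in a conductor-like polarizable continuum model of acetonitrile, at B3LYP-D3(BJ)/ma-def2-SVP (with p functions on hydrogen); the geometries were optimised in that medium too. Around N1, C2 and Br4, at 3% of the stretch of the path in which the bonds change the electronic energy at B3LYP-D3(BJ)/ma-def2-SVP (with p functions on hydrogen) in a conductor-like polarizable continuum model of acetonitrile is 7.5 kcal/mol above the complex of the two partners, with N1-C2 at 2.61 Å (bond order 0.05), C2-Br4 at 2.09 Å (0.87). Where does the transition state lie? The transition state lies at 40% of the stretch of the path in which the bonds change. The path runs in one stage. How high is that saddle point? The calculation gives a 14.4 kcal/mol barrier in electronic energy above the complex of the two partners at B3LYP-D3(BJ)/ma-def2-SVP (with p functions on hydrogen) in a conductor-like polarizable continuum model of acetonitrile. Beside it stands a 19.1 kcal/mol barrier in electronic energy above the complex of the two partners at ωB97M-V/def2-TZVP//B3LYP-D3(BJ)/ma-def2-SVP (with p functions on hydrogen) in a conductor-like polarizable continuum model of acetonitrile. How far have the forming and the breaking bond come at the transition state? The two forming and breaking bonds have made 37% of their change in bond order at the transition state, on average: by that measure (under 40% early, over 60% late) it is early; where it lies on the way, in per cent of the stretch, is another measure. What do N1, C2 and Br4 look like on the other side of the transition state? At 51% of the stretch of the path in which the bonds change the electronic energy at B3LYP-D3(BJ)/ma-def2-SVP (with p functions on hydrogen) in a conductor-like polarizable continuum model of acetonitrile is 13.4 kcal/mol above the complex of the two partners, with N1-C2 at 2.13 Å (bond order 0.39), C2-Br4 at 2.56 Å (0.37). Yet the point at 51% of that stretch is not the path's end: its energy stands 39.6 kcal/mol above the minimum at the product end of the path. The calculation finds a reaction energy of -26.2 kcal/mol in electronic energy between the minima at the two ends of the path at B3LYP-D3(BJ)/ma-def2-SVP (with p functions on hydrogen) in a conductor-like polarizable continuum model of acetonitrile.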